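Two groups frame the reacting atoms in `O=[C:4]=[CH:2]Cl.CC(C)OC[CH:7]=[O:8]>>CC(C)OC[C@@H:7]1[C@@H:2](Cl)[C:4](=O)[O:8]1`: a chlorine on C2 of the ketene and, on the aldehyde side, a methylene bearing an isopropoxy group, attached to C7. C2 is doubly bonded to C4, and C7 is doubly bonded to O8. The step drawn here, read from left to right, is a [2+2] cycloaddition of a ketene with a carbonyl compound to a beta-lactone. Two bonds form, C2-C7 and C4-O8, while C2-C4 and C7-O8 each drop to a single bond.

From the structures, the forecaster reasoned that chlorine on C2 would make C4 more electrophilic. It reasoned that the alkoxymethyl group on C7 would slightly disfavour positive charge at C7 and raise the barrier relative to a simple alkyl aldehyde. The forecaster thought that no Lewis acid would assist the carbonyl and that the step would require activation for that reason. For the overall change, the forecaster reasoned that two pi bonds would be traded for two sigma bonds. It expected the four-membered ring to eat a large part of the gain. It expected the new bonds and the conversion of the ketene into an ester carbonyl to leave the step exothermic.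

What follows is electronic energy at ωB97M-V/def2-TZVP on geometries from B3LYP-D3(BJ)/def2-SVP in the gas phase wherever nothing else is named, with each barrier counted from the separated molecules. For the climb to the saddle point, the calculation gives a barrier of 15.4 kcal/mol in electronic energy above the separated molecules at ωB97M-V/def2-TZVP//B3LYP-D3(BJ)/def2-SVP in the gas phase. The blind forecast of 27.0 kcal/mol for the barrier in electronic energy above the separated molecules at ωB97M-V/def2-TZVP//B3LYP-D3(BJ)/def2-SVP in the gas phase lies 11.6 kcal/mol over the calculated value.

The first correction to that bare figure brings a barrier of 17.1 kcal/mol in electronic energy with zero-point energy above the separated molecules at ωB97M-V/def2-TZVP//B3LYP-D3(BJ)/def2-SVP in the gas phase. The enthalpy of activation is the heat taken up on going from the starting point to the saddle point at constant pressure. For this step the calculation reports a barrier of 16.4 kcal/mol in enthalpy above the separated molecules at ωB97M-V/def2-TZVP//B3LYP-D3(BJ)/def2-SVP in the gas phase. Next comes a barrier of 29.6 kcal/mol in free energy (harmonic, 1 atm) above the separated molecules at ωB97M-V/def2-TZVP//B3LYP-D3(BJ)/def2-SVP in the gas phase. With the soft vibrations treated apart, the figure is a barrier of 30.5 kcal/mol in free energy (low modes after Grimme, 1 atm) above the separated molecules at ωB97M-V/def2-TZVP//B3LYP-D3(BJ)/def2-SVP in the gas phase. A change of standard state leaves a barrier of 27.7 kcal/mol in free energy (harmonic, 1 M) above the separated molecules at ωB97M-V/def2-TZVP//B3LYP-D3(BJ)/def2-SVP in the gas phase and a barrier of 28.6 kcal/mol in free energy (low modes after Grimme, 1 M) above the separated molecules at ωB97M-V/def2-TZVP//B3LYP-D3(BJ)/def2-SVP in the gas phase.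

A second starting point for the climb remains. The climb from there comes out as a barrier of 21.0 kcal/mol in electronic energy above the complex of the two partners at ωB97M-V/def2-TZVP//B3LYP-D3(BJ)/def2-SVP in the gas phase. The same saddle point carries a barrier of 21.8 kcal/mol in electronic energy with zero-point energy above the complex of the two partners at ωB97M-V/def2-TZVP//B3LYP-D3(BJ)/def2-SVP in the gas phase and a barrier of 20.5 kcal/mol in enthalpy above the complex of the two partners at ωB97M-V/def2-TZVP//B3LYP-D3(BJ)/def2-SVP in the gas phase. Its further values are a barrier of 24.7 kcal/mol in free energy (harmonic, 1 atm) above the complex of the two partners at ωB97M-V/def2-TZVP//B3LYP-D3(BJ)/def2-SVP in the gas phase and a barrier of 24.7 kcal/mol in free energy (harmonic, 1 M) above the complex of the two partners at ωB97M-V/def2-TZVP//B3LYP-D3(BJ)/def2-SVP in the gas phase. The treatment of soft vibrations gives a barrier of 23.6 kcal/mol in free energy (low modes after Grimme, 1 atm) above the complex of the two partners at ωB97M-V/def2-TZVP//B3LYP-D3(BJ)/def2-SVP in the gas phase and a barrier of 23.6 kcal/mol in free energy (low modes after Grimme, 1 M) above the complex of the two partners at ωB97M-V/def2-TZVP//B3LYP-D3(BJ)/def2-SVP in the gas phase.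

The step leads to the lactone `CC(C)OC[C@H]1OC(=O)[C@@H]1Cl`, and the calculation assigns it a -40.8 kcal/mol reaction energy in electronic energy between the separate, relaxed molecules of the two sides at ωB97M-V/def2-TZVP//B3LYP-D3(BJ)/def2-SVP in the gas phase. As for the energy of the whole step, the blind forecast of -20.0 kcal/mol for the reaction energy in electronic energy between the separate, relaxed molecules of the two sides at ωB97M-V/def2-TZVP//B3LYP-D3(BJ)/def2-SVP in the gas phase lies 20.8 kcal/mol over the calculated value. The path itself closes with a -32.7 kcal/mol reaction energy in electronic energy between the minima at the two ends of the path at ωB97M-V/def2-TZVP//B3LYP-D3(BJ)/def2-SVP in the gas phase, set beside a -30.4 kcal/mol reaction energy in electronic energy between the minima at the two ends of the path at B3LYP-D3(BJ)/def2-SVP in the gas phase.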